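Which bonds have to break in `C[n:7]1[n:8][n:6][c:9](-c2ccccc2F)[n:2]1>>C[N-:7][N+:2]#[C:9]c1ccccc1F.[N:8]#[N:6]`, and what becomes of the atoms they held together?

As drawn, from left to right, this step is a loss of dinitrogen from a 2-substituted tetrazole to a nitrile imine.

Two bonds break, C9-N6 and N7-N8, and the drawing shows no bond forming between atoms that were apart. Look at the reactant, `C[n:7]1[n:8][n:6][c:9](-c2ccccc2F)[n:2]1`: it is a five-membered ring of four nitrogens and one carbon. N7 carries a methyl group and is bonded to N8 in the ring. C9 is the ring's carbon, bonded to N6 and N2, and it carries a phenyl ring with fluorine on the carbon next to the point of attachment. N8 and N6 stay bonded to each other and make up the second product, `[N:8]#[N:6]`, where N8-N6 is drawn as a triple bond. The other product, `C[N-:7][N+:2]#[C:9]c1ccccc1F`, is an open chain running from the methyl group through N7 and N2 to C9 and the fluorinated phenyl ring. In that chain C9-N2 is drawn as a triple bond, N7 bears a formal negative charge and N2 a formal positive charge.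

The zero of every barrier is the reactant at its lowest located minimum; a solvent model enters by single points alone, on the geometries optimised in the gas phase; every barrier here is an electronic energy at B3LYP-D3(BJ)/def2-SVP. This step's barrier is 43.0 kcal/mol in the gas phase and 46.5 kcal/mol in a conductor-like polarizable continuum model of acetonitrile; the shift with the change of medium is +3.5 kcal/mol. With 274 steps of this class counted, the same change of medium shifts the barrier by +3.0 kcal/mol in the median, and by +1.0 kcal/mol to +3.6 kcal/mol in eight of ten; this step, itself counted, lies within that span. Turning to a further step of this class, the class's rule gives that step's barrier in the conductor-like model of acetonitrile as the one in the gas phase plus 3.0 kcal/mol, the margin being 2.0 kcal/mol (so far does the span reach from its median); the margin tells how well the one medium's barrier can stand in for the other's, nothing on the continuum model's accuracy; the margin of this class is larger than half of its median shift (2.0 kcal/mol against 3.0 kcal/mol): in eight of ten counted steps the barrier shifts the same way, by +1.0 kcal/mol at one end and +3.6 kcal/mol at the other. This step's barrier by the rule is 43.0 kcal/mol plus 3.0 kcal/mol, which is 46.0 kcal/mol, and the calculation in the conductor-like model of acetonitrile has 46.5 kcal/mol, and that leaves 0.5 kcal/mol, inside the margin; the barrier in the gas phase, left as it is, lies 3.5 kcal/mol from the value computed in the conductor-like model of acetonitrile.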